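Let us put the two reactants side by side on the board. The amino member is `N/[C:7](=[N:5]\O)[N:2](N)[CH2:8]N` and the methyl member is `C[N:2](/[C:7](N)=[N:5]/O)[CH2:8]N`. In both, N2 carries the aminomethyl carbon C8 and is bonded to C7, which bears an amino group and a double bond to N5, and N5 carries a hydroxyl group. The one thing that varies is the third group on N2: an amino group in one case, a methyl group in the other. That group sits directly on a reacting atom.

What has to happen we read off the products, `N/[C:7]([N:5](O)[CH2:8]N)=[N:2]\N` and `C/[N:2]=[C:7](\N)[N:5](O)[CH2:8]N`. C8-N2 breaks and C8-N5 forms. N2-C7 rises to a double bond, and C7-N5 drops to a single bond. The four reacting atoms C8, N2, C7 and N5 make a ring of four at the saddle point.

What would one expect from the drawings alone? The forecaster reasoned that the neighbouring lone pairs of the two nitrogens in the amino reactant would repel each other, and that this would raise the reactant and make the breaking bond easier to stretch. It reasoned that the amino lone pair could donate into the emerging double bond at N2, a help that methyl would not offer. With both effects pointing one way, the forecaster expected the amino member to have the lower barrier, by a moderate gap.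

Now we need energies, and a word on convention: unless something else is named, an energy here is an electronic energy at B3LYP-D3/TZVP in the gas phase, and a barrier is counted from the reactant as the data set optimised it on its own. The energies are the RGD1 data set's own, at B3LYP-D3/TZVP; the set assigned each saddle point to its reaction with a trained classifier and reports no path followed from any of them at a DFT level; bond orders and charges are ours, at B3LYP-D3(BJ)/def2-SVP on the data set's geometries.

On the two barriers: the barrier in electronic energy at B3LYP-D3/TZVP in the gas phase (above the reactant as the data set optimised it on its own) of the amino member lies 1.9 kcal/mol above that of the methyl member. On which member lies below: the blind forecast that the amino member would have the lower barrier does not hold: the barrier in electronic energy at B3LYP-D3/TZVP in the gas phase (above the reactant as the data set optimised it on its own) for the methyl member, 52.5 kcal/mol, is lower than that for the amino member, 54.4 kcal/mol. On the size of the gap: the blind forecast of 3.0 kcal/mol for the gap by which the amino member would lie below the other, both barriers taken in electronic energy at B3LYP-D3/TZVP in the gas phase (above the reactant as the data set optimised it on its own), came out 4.9 kcal/mol too large.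

Now the two saddle points. The varied group stands on N2. The bond we ask about next is C8-N2, and beside it C8-N5. For the amino member the calculation gives that C8-N2 at the transition state of the amino member, 2.41 Å, is shorter than C8-N5, 2.45 Å. For the methyl member it gives that C8-N5 at the transition state of the methyl member, 2.46 Å, is longer than C8-N2, 2.40 Å. Setting the members side by side, the two members are about the same in the C8-N5 distance and the C8-N2 distance, all at the transition state.

For how far each bond has changed, and for the charges, we note that charges are IAO charges and bond orders are Wiberg bond orders in the IAO basis, at B3LYP-D3(BJ)/def2-SVP on the data set's geometries. In the amino case, at the transition state of the amino member, C8-N5 is less advanced than C8-N2. In the methyl case, at the transition state of the methyl member, C8-N5 is less advanced than C8-N2. As for position, the transition state is central in both members.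

Then the charges on the reacting atoms. At the nitrogen that bears the varied group, the charge on N2 at the transition state of the amino member, -0.35 e, is more positive than that at the transition state of the methyl member, -0.47 e. At the receiving nitrogen, the charge on N5 at the transition state of the methyl member, -0.32 e, is more negative than that at the transition state of the amino member, -0.29 e. The migrating carbon shows a charge of -0.04 e on C8 at the transition state of the amino member and a charge of -0.02 e on C8 at the transition state of the methyl member.

What remains is the product side, where the calculation gives that the reaction energy in electronic energy at B3LYP-D3/TZVP in the gas phase (between the molecules of the two sides, each as the data set optimised it on its own) for the methyl member, 3.8 kcal/mol, is lower than that for the amino member, 5.7 kcal/mol.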